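`c1cc([C@H:6]2[CH:2]=[CH:3][CH2:9][N:8]=[N:7]2)co1>>c1cc(/[CH:6]=[CH:2]/[CH:3]=[CH2:9])co1.[N:7]#[N:8]`

`O=[N+]([O-])c1cccc([C@H:6]2[CH:2]=[CH:3][CH2:9][N:8]=[N:7]2)c1>>O=[N+]([O-])c1cccc(/[CH:6]=[CH:2]/[CH:3]=[CH2:9])c1.[N:8]#[N:7]`

The pair shown is made of two reactions of a single class: from left to right as drawn, a retro-Diels-Alder loss of dinitrogen from a 3,6-dihydropyridazine to a diene each time.

Same in both: the left-hand side is one molecule, a six-membered ring holding two neighbouring nitrogens, and the right-hand side is two molecules, an open-chain diene and dinitrogen. Reading round the ring: C6, C2, C3, C9, N8, N7, then back to C6, with double bonds at C2-C3 and N8-N7. For both reactions, C6-N7 breaks and C9-N8 breaks. Those are the two links between the carbon chain and the nitrogens, and on the right-hand side N7 and N8 stand alone as dinitrogen. C6-C2 rises to a double bond, and so does C3-C9. N8-N7 rises to a triple bond, and C2-C3 drops to a single bond. The chain on the right-hand side reads C6, C2, C3, C9, with C9 as a methylene end.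

The changed group is the one on C6. The 3-furyl member carries a five-membered ring with one oxygen, joined to C6 through a ring carbon two ring bonds from that oxygen. The 3-nitrophenyl member carries a benzene ring, joined to C6 through a ring carbon two ring bonds from the carbon bearing the nitro group. On each side the group sits directly on C6, an atom whose bonds change: on the left-hand side C6 is the ring carbon bonded to N7, on the right-hand side it is the diene carbon at the chain end opposite C9.

The structures of reactants and products were optimised once, at B3LYP-D3(BJ)/def2-SVP, and their harmonic frequencies come from that level too; both reaction energies are defined alike: the difference between the separate, relaxed molecules of the two sides, with the left-hand side subtracted; what is compared throughout is the reaction energy at B3LYP-D3(BJ)/def2-SVP in the gas phase; lower means more negative or less positive, and a lower member is named only where the two differ by more than 1.0 kcal/mol; the conditions behind a free energy are an ideal gas at 1 atm for each molecule, and 298.15 K; both reactions split one molecule into two; the entropy gained with the new free motion enters only the free energy, with a minus sign.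

Taken in electronic energy, the reaction energy is -39.1 kcal/mol in the 3-furyl member's case and -37.6 kcal/mol in the 3-nitrophenyl member's, so that the 3-furyl member lies 1.5 kcal/mol lower.

For the reaction energy in free energy the calculation returns -54.0 kcal/mol for the 3-furyl member and -52.7 kcal/mol for the 3-nitrophenyl member: a difference of 1.3 kcal/mol, and the 3-furyl member lies lower.

Run the 3-nitrophenyl member's reaction forwards and the 3-furyl member's backwards, on paper: the energy of that exchange is the 3-nitrophenyl member's reaction energy less the 3-furyl member's.

As the kind of energy changes, the 3-furyl member's reaction energy shifts by -14.9 kcal/mol, the 3-nitrophenyl member's by -15.1 kcal/mol; that takes the difference from +1.5 kcal/mol to +1.3 kcal/mol: a change of 0.2 kcal/mol.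

For 315 pairs from 253 reactions of the class, the median shift of a reaction energy is 14.8 kcal/mol in size, the median change of a difference 0.4 kcal/mol; eight in ten differences change by 0.8 kcal/mol or less; a lower member is named in electronic energy in 240 pairs; in free energy that member stays lower in 216, gives way in none, and the call is too close in 24; this pair was itself counted.

For one more pair from the class, estimate the difference in free energy by the one in electronic energy; eight times out of ten the two lie within 0.8 kcal/mol; of the 240 ranked pairs the ranking survives in 216; one reaction energy alone shifts by 14.8 kcal/mol in the median, at least double the 0.4 kcal/mol of a difference; whether the harmonic treatment is right in itself, these counts do not say.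

For this pair the rule is off by 0.2 kcal/mol, a miss within the 0.8 kcal/mol that covers eight pairs in ten; the ranking is the same both times: the 3-furyl member lies lower in electronic energy and in free energy.

How often such an estimate holds was counted on some computed cases of the class; for further cases it may hold less often.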